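`CC(C)C[C@@:1]1(C)[CH:4]=[CH:9][CH2:3][S:6]1(=O)=O>>CC(C)C/[C:1](C)=[CH:4]/[CH:9]=[CH2:3].O=[S:6]=O`

`C[C@@:1]1(c2ccccn2)[CH:4]=[CH:9][CH2:3][S:6]1(=O)=O>>C/[C:1](c1ccccn1)=[CH:4]\[CH:9]=[CH2:3].O=[S:6]=O`

The two reactions shown share their class: either one, taken from left to right as drawn, is a cheletropic loss of sulfur dioxide from a 3-sulfolene to a diene.

A single group separates the two reactions: on C1 the isobutyl member has an isobutyl group, and the 2-pyridyl member has a 2-pyridyl group in that place. The isobutyl group is joined to C1 through its methylene carbon, the 2-pyridyl group through the ring carbon next to nitrogen. The left-hand side of each reaction is one molecule, a five-membered ring with one sulfur atom that carries two oxygens. Its ring atoms are, in order, S6, C1, C4, C9 and C3, with a double bond between C4 and C9. The right-hand side of each reaction is two molecules: an open-chain diene and sulfur dioxide. In both members C1-S6 breaks and C3-S6 breaks. C1-C4 rises to a double bond, C9-C3 rises to a double bond, and C4-C9 drops to a single bond. The changed group stands on an atom whose bonds change, on each side: on the left-hand side C1 is the ring carbon bonded to S6, and on the right-hand side C1 is the end of the diene double-bonded to C4.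

Either member's reaction energy is a difference between the separate, relaxed molecules of the two sides: right-hand side less left-hand side; only the medium changes; the reaction energies stay electronic and at B3LYP-D3(BJ)/def2-SVP; reactants and products keep their gas-phase structures, and the solvent model is applied to these in a single-point calculation; a difference of 1.0 kcal/mol or less is too close to call; above that, the lower reaction energy is the more negative or less positive one. In the gas phase the reaction energy of the isobutyl member is 9.6 kcal/mol and that of the 2-pyridyl member 5.4 kcal/mol; the two differ by 4.2 kcal/mol, with the 2-pyridyl member the lower. Taken in a conductor-like polarizable continuum model of toluene, the reaction energy is 10.9 kcal/mol in the isobutyl member's case and 6.5 kcal/mol in the 2-pyridyl member's: a difference of 4.4 kcal/mol, and the 2-pyridyl member lies lower. The difference, the 2-pyridyl member's reaction energy less the isobutyl member's, is what a formal exchange would cost or give: the 2-pyridyl member's reaction forwards together with the isobutyl member's backwards. On going from the gas phase to the conductor-like model of toluene the reaction energy of the isobutyl member shifts by +1.3 kcal/mol, the one of the 2-pyridyl member by +1.1 kcal/mol: the difference goes from -4.2 kcal/mol to -4.4 kcal/mol, a change of 0.2 kcal/mol. For 365 pairs from 285 reactions of the class, the median shift of a reaction energy is 1.7 kcal/mol in size, the median change of a difference 0.2 kcal/mol; eight in ten differences change by 0.5 kcal/mol or less; a lower member is named in the gas phase in 269 pairs; in the conductor-like model of toluene that member stays lower in 262, gives way in none, and the call is too close in 7; that count includes this pair. On a further pair from this class, take the difference as it stands in the gas phase and use that value in the conductor-like model of toluene: eight pairs out of ten stay within 0.5 kcal/mol; the lower member stays the lower in 262 of 269 pairs that can be ranked; the 0.2 kcal/mol of a difference compares with 1.7 kcal/mol for a reaction energy on its own: at least double; whether the continuum model is right in itself, these counts do not say. For this pair the rule is off by 0.2 kcal/mol, a miss within the 0.5 kcal/mol that covers eight pairs in ten; the 2-pyridyl member stays the lower member, in the gas phase and in the conductor-like model of toluene.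

How often such an estimate holds was counted on some computed cases of the class; for further cases it may hold less often.

B3LYP-D3(BJ)/def2-SVP puts the gas-phase reaction energies too low: on the same geometries ωB97M-V/def2-TZVP gives +15.9 kcal/mol for the isobutyl member and +14.5 kcal/mol for the 2-pyridyl member.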